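`CC(C)(C)O[C@@H:5]([O:7][CH:6]=[CH2:4])[CH:2]=[CH2:1]`

Let me list the bonds. C4-C1 forms. O7-C5 breaks. Those are the two that matter as drawn, and I hold on to them.

The starting molecule is `CC(C)(C)O[C@@H:5]([O:7][CH:6]=[CH2:4])[CH:2]=[CH2:1]`. C5 carries three things that I care about: the tert-butoxy oxygen, the vinyl group made of C2 and C1, and O7. O7 goes on to C6, and C6 is doubly bonded to C4. I walk the chain: C1, C2, C5, O7, C6, C4. Six atoms, with a double bond at each end of the chain.

The product is `CC(C)(C)O/[CH:5]=[CH:2]\[CH2:1][CH2:4][CH:6]=[O:7]`. There C1 and C4 are joined, and O7 belongs to an aldehyde. The other four bonds of the chain shift with that. C6-O7 rises to a double bond. C5-C2 rises to a double bond. C4-C6 drops to a single bond. C2-C1 drops to a single bond. In the transition state the reacting atoms form a ring of six atoms, a chair.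

Now my questions. Do the making and the breaking go at one pace, or does one of them run in front? Where on the path does the top lie? How high is it?

I need conventions, and I fix them now. For the bookkeeping of electrons, the charges are IAO charges and the bond orders are of Wiberg's kind, in the IAO basis. For energies, unless something else is named, an energy here is an electronic energy at B3LYP-D3(BJ)/def2-SVP in the gas phase, and a barrier is counted from the minimum at the reactant end of the path.

I start near the reactant end and look at two things there: the gap between the two methylene ends, and the link from C5 to O7. The calculation finds that 23% into the stretch of the path in which the bonds change, the electronic energy at B3LYP-D3(BJ)/def2-SVP in the gas phase stands at 20.5 kcal/mol above the minimum at the reactant end of the path; C4-C1 is 2.69 Å long (bond order 0.10), O7-C5 is 1.79 Å long (0.56).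

That is one snapshot. The question of sequence needs the whole path. Computed over all of it, along the path O7-C5 changes before C4-C1.

Next, the top. As for its place, the transition state comes at 41% of the stretch of the path in which the bonds change. I ask how the two bonds compare there, and at the transition state, C4-C1 is less advanced than O7-C5.

Now the height. The climb comes out as a barrier of 23.5 kcal/mol in electronic energy above the minimum at the reactant end of the path at B3LYP-D3(BJ)/def2-SVP in the gas phase. On the same geometries, the second method gives a barrier of 30.0 kcal/mol in electronic energy above the minimum at the reactant end of the path at ωB97M-V/def2-TZVP//B3LYP-D3(BJ)/def2-SVP in the gas phase.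

One thing is left. I go to the product end and look at the same two distances again, and at where the energy stands against the start. In the calculation, 97% into the stretch of the path in which the bonds change, the electronic energy at B3LYP-D3(BJ)/def2-SVP in the gas phase stands at 4.5 kcal/mol below the minimum at the reactant end of the path; C4-C1 is 1.70 Å long (bond order 0.89), O7-C5 is 2.49 Å long (0.03).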